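`COC(=O)C[C:7]#[N+:6][N-:1][C:9](OC)=[O:5]`

Which bonds have to be made and broken among C7, N6, N1, C9 and O5 in `COC(=O)C[C:7]#[N+:6][N-:1][C:9](OC)=[O:5]>>COC(=O)C[c:7]1[n:6][n:1][c:9](OC)[o:5]1`?

The step drawn here, read from left to right, is a ring closure of an N-acyl nitrile imine to a 1,3,4-oxadiazole. The ring closes through the carbonyl oxygen of the alkoxycarbonyl group on nitrogen, not through that group's alkoxy oxygen.

What is the starting molecule? It is an open chain: C7 is triply bonded to N6, N6 is bonded to N1, N1 is bonded to C9, and C9 is double-bonded to O5. N6 bears a formal positive charge and N1 a formal negative charge.

What is the product? It is a five-membered ring of C7, N6, N1, C9 and O5, drawn with no formal charges.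

Which bonds change? One new bond forms, C7-O5, and it closes the ring. No atom leaves its partner. C9-O5 drops to a single bond, and N1-C9 rises to a double bond. C7-N6, triple in the chain, is a double bond when the ring is drawn with alternating bonds.

What sits at the reacting atoms? C7 carries a methylene group, which links it to a methyl ester group. C9 carries a methoxy group.

Barriers are heights above the reactant at its lowest located minimum; all barriers rest on electronic energies from B3LYP-D3(BJ)/def2-SVP; the structures are the gas-phase ones throughout, and a solvent model is laid on them in single-point calculations. For this step a barrier of 11.4 kcal/mol in the gas phase stands beside one of 12.4 kcal/mol in a conductor-like polarizable continuum model of toluene, and the shift is +1.0 kcal/mol. Taking the 134 counted steps of the class together, the barrier shifts by a median of +0.8 kcal/mol, in eight of ten steps by +0.3 kcal/mol to +1.0 kcal/mol; this step belongs to those counted and lies at the upper edge of that span. With a further step of the class in view, the class's rule gives that step's barrier in the conductor-like model of toluene as the one in the gas phase plus 0.8 kcal/mol, the margin being 0.5 kcal/mol, the farthest that the span runs from its median; that margin is on the change of medium alone; at 0.5 kcal/mol the margin is over half of the median's 0.8 kcal/mol: the rule says which way the barrier shifts rather than how far. For the step at hand, 11.4 kcal/mol plus 0.8 kcal/mol gives 12.2 kcal/mol; in the conductor-like model of toluene the calculation finds 12.4 kcal/mol, and that leaves 0.2 kcal/mol, inside the margin; had nothing been added, 1.0 kcal/mol would lie between the two.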